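`CCC[CH2:4][S:3][S@:2](C(C)(C)C)=[O:6]>>CCC[CH:4]=[S:3].CC(C)(C)[S:2][OH:6]`

`CC(C)(C)[S@@:2](=[O:6])[S:3][CH2:4]c1c(F)c(F)c(F)c(F)c1F>>CC(C)(C)[S:2][OH:6].Fc1c(F)c(F)c([CH:4]=[S:3])c(F)c1F`

The pair shown is made of two reactions of a single class: from left to right as drawn, a syn elimination of a thiosulfinate over five centres, giving a thiocarbonyl compound and a sulfenic acid each time.

Both left-hand sides hold one molecule with the same reacting chain: a tert-butyl group on S2, O6 double-bonded to S2, S3 on S2 and C4 on S3, with H4 among the hydrogens on C4. Both right-hand sides hold two molecules. One is the same sulfenic acid in the propyl member and in the pentafluorophenyl member: the tert-butyl group on S2, with S2 joined to O6 and O6 joined to H4. The other is a thiocarbonyl compound built on C4 and S3, with one hydrogen on C4.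

The bond changes are the same in both members. H4-O6 is the new bond of the right-hand side. H4-C4 is lost, and S3-S2 is lost, with S3 and S2 standing in different molecules on the right-hand side. C4-S3, a single bond on the left, rises to a double bond, and S2-O6, a double bond on the left, drops to a single bond.

The one group that is changed stands on C4, itself an atom whose bonds change. In the propyl member C4 carries a propyl chain; in the pentafluorophenyl member it carries a benzene ring with five fluorine atoms, joined to C4 through a ring carbon. On the right-hand side the group stands on C4 of the thiocarbonyl compound, in the molecule apart from the sulfenic acid.

At neither level is a structure relaxed again: reactants and products stand as optimised at B3LYP-D3(BJ)/def2-SVP; the reaction energies compared are electronic ones, for the gas phase; right-hand side less left-hand side, taken between the separate, relaxed molecules of the two sides: that is either member's reaction energy; a difference of 1.0 kcal/mol or less is too close to call; above that, the lower reaction energy is the more negative or less positive one.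

The propyl member's reaction energy at M06-2X/def2-TZVP amounts to 19.9 kcal/mol, the pentafluorophenyl member's to 20.7 kcal/mol, 0.8 kcal/mol from each other: no lower member is named.

For the reaction energy at ωB97M-V/def2-TZVP the calculation returns 21.3 kcal/mol for the propyl member and 23.0 kcal/mol for the pentafluorophenyl member, so that the propyl member lies 1.7 kcal/mol lower.

On paper, the pentafluorophenyl member's reaction forwards and the propyl member's backwards add up to an exchange, whose energy is the pentafluorophenyl member's reaction energy less the propyl member's.

Putting ωB97M-V/def2-TZVP in place of M06-2X/def2-TZVP shifts the propyl member's reaction energy by +1.4 kcal/mol and the pentafluorophenyl member's by +2.3 kcal/mol: the difference goes from +0.8 kcal/mol to +1.7 kcal/mol, a change of 0.9 kcal/mol.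

From 51 reactions of this class 64 pairs were formed and counted: the median shift of a reaction energy is 1.5 kcal/mol in size, the median change of a difference 0.4 kcal/mol; eight in ten differences change by 0.7 kcal/mol or less; ranking is possible at M06-2X/def2-TZVP for 46 pairs: at ωB97M-V/def2-TZVP the ranking comes out the same in 41, opposite in none, too close to call in 5; this pair was itself counted.

Looking ahead to the next pair of this class, the difference at M06-2X/def2-TZVP is kept as the estimate at ωB97M-V/def2-TZVP, with 0.7 kcal/mol either way covering eight cases out of ten; in 41 of the 46 ranked pairs the lower member stays the same; one reaction energy alone shifts by 1.5 kcal/mol in the median, at least double the 0.4 kcal/mol of a difference; what is measured is the change of level, not the error of either level.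

For this pair the rule is off by 0.9 kcal/mol, a miss outside the 0.7 kcal/mol that covers eight pairs in ten; the call is too close at M06-2X/def2-TZVP; at ωB97M-V/def2-TZVP the lower reaction energy belongs to the propyl member.

How often such an estimate holds was counted on some computed cases of the class; for further cases it may hold less often.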